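What could the forecaster see, and what could it not? It had the structures, the list of bonds that change, the level and the medium. It worked from the drawing `CC[S@@:6]([CH2:3][CH3:9])=[N:2]C(=O)C(C)C>>[CH2:9]=[CH2:3].CC[S:6][NH:2]C(=O)C(C)C`. The step drawn here, read from left to right, is a syn elimination of a sulfilimine over five centres, the nitrogen taking the beta hydrogen, giving an alkene and a sulfenamide. The products as drawn are the alkene `[CH2:9]=[CH2:3]` and the sulfenamide `CC[S:6][NH:2]C(=O)C(C)C`. Anyone can read the connections off the drawing. S6 carries two ethyl groups and a double bond to N2, and N2 carries the acyl group. In the ethyl group that reacts, C3 is bound to S6, and C9 is the end carbon that bears H9. H9-N2 forms, H9-C9 breaks and C3-S6 breaks, while C9-C3 rises to a double bond and S6-N2 drops to a single bond. What stayed hidden from the forecaster was every number: how high the barrier stands, how long the changing bonds are at the saddle point, and how far each of them has come there.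

The forecaster reasoned that N2 would act as an internal base on H9 and that C3-S6 would let go in the same step. It argued that the acyl group would make N2 a weaker base and so raise the barrier. It reasoned that a polarised sulfur-nitrogen bond would help the sulfur release its alkyl group, and that this would lower the barrier. The departing ethyl group should offer no stabilisation to the developing double bond. The forecaster judged the barrier from these opposing effects. It expected H9 to stand roughly midway in its transfer, with H9-C9 stretched and H9-N2 already fairly short. It reasoned that bond breaking and bond making would be comparably advanced, and that this would make the transition state central.

Each of those expectations needs a number to test it, and an energy means little until its terms are fixed. Those terms come here: the setting, unless another is named: electronic energy, ωB97M-V/def2-TZVP//B3LYP-D3(BJ)/def2-SVP, the gas phase, with a barrier measured from the reactant at its lowest located minimum. What separates the two ends of the step? Between the two sides of the drawing lies a reaction energy of 3.8 kcal/mol between the separate, relaxed molecules of the two sides, in electronic energy at ωB97M-V/def2-TZVP//B3LYP-D3(BJ)/def2-SVP in the gas phase. How high is the pass between them? The step has to cross a barrier that comes to 35.9 kcal/mol above the reactant at its lowest located minimum, in electronic energy at ωB97M-V/def2-TZVP//B3LYP-D3(BJ)/def2-SVP in the gas phase. The blind forecast of 30.0 kcal/mol for the barrier in electronic energy above the reactant at its lowest located minimum at ωB97M-V/def2-TZVP//B3LYP-D3(BJ)/def2-SVP in the gas phase lies 5.9 kcal/mol under the calculated value.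

Where, then, is the hydrogen at the top of that pass? Its old bond has to be looked at from both ends of the comparison. The calculation has an H9-C9 distance of 1.10 Å at the reactant end of the path, and at the saddle point an H9-C9 distance of 1.30 Å at the transition state. The forecast of 1.38 Å for H9-C9 is 0.08 Å longer than the calculated value and counts as a hit. What about the receiving atom? The path ends at an H9-N2 distance of 1.02 Å at the product end of the path, and the optimised saddle point has an H9-N2 distance of 1.41 Å at the transition state. The forecast of 1.30 Å for H9-N2 is 0.11 Å shorter than the calculated value. The remaining breaking bond needs the same check, and C3-S6 shows a C3-S6 distance of 1.83 Å at the reactant end of the path and then a C3-S6 distance of 2.36 Å at the transition state. The reacting atoms are also related by an angle H9-C9-C3-S6 of 3° at the transition state.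

Distances in different bonds are hard to compare directly, so a common scale is needed. Here it is defined: charges are IAO charges and bond orders are Wiberg bond orders in the IAO basis, at B3LYP-D3(BJ)/def2-SVP. The saddle point has a bond order of 0.53 for H9-C9 at the transition state and a bond order of 0.37 for H9-N2. The bond order of H9-C9 at the transition state, 0.53, and that of C3-S6, 0.49, are about the same. The carbon pair that ends up in the alkene shows a bond order of 1.35 for C9-C3 at the transition state. Has charge shifted on the atoms of the sulfur-nitrogen unit? S6 carries a charge of 0.83 e on S6 at the reactant end of the path, then a charge of 0.52 e on S6 at the transition state. N2 carries a charge of -0.68 e on N2 at the reactant end of the path, then a charge of -0.54 e on N2 at the transition state.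

Does anything intervene between the two ends of the path? The path has a single stage. How far has each bond come, measured against its own total change? H9-C9 stands at 45% of its change in bond order at the transition state, and H9-N2 stands at 42% of its change in bond order. H9-C9 and H9-N2 are about equally far along at the transition state, and along the path H9-C9 and H9-N2 change together. C3-S6 stands at 49% of its change in bond order at the transition state. On average the three forming and breaking bonds stand at 45% of their change in bond order. On the look of the transition state, the blind forecast that the transition state would be central holds: the saddle point is central.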